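In `CC[N+:9](=[CH2:6])[O-:1].N#CC[N:8]=[CH2:2]>>CC[N:9]1[CH2:6][N:8](CC#N)[CH2:2][O:1]1` the bonds to be made are C6-N8 and O1-C2, while C6-N9 and N8-C2 each drop to a single bond. The step drawn here, read from left to right, is a 1,3-dipolar cycloaddition of a nitrone to an imine. The nitrone, `[CH2:6]=[N+:9]([O-:1])CC`, has three reacting atoms in a row: the methylene end C6, the nitrogen N9 and the oxygen O1. N9 carries the formal positive charge and an ethyl group, and O1 carries the formal negative charge. The imine, `[CH2:2]=[N:8]CC#N`, brings two reacting atoms: its methylene end C2 and its nitrogen N8, which bears a cyanomethyl group. C6 and C2 each carry two hydrogens and no other substituent. The product, `CC[N:9]1[CH2:6][N:8](CC#N)[CH2:2][O:1]1`, is a five-membered ring that runs N9, C6, N8, C2, O1 and back to N9. In it, C6 stands between two nitrogens and C2 between a nitrogen and an oxygen, and N9 and O1 carry no formal charge. Barriers are told in electronic energy, at B3LYP-D3(BJ)/def2-SVP; barriers are heights above the separated molecules; nothing was optimised in a solvent model: the gas-phase geometries are kept, and the energy in such a model is computed on them as they are. The transition state computed for this step is the exo one. For this step the calculation gives a barrier of 6.9 kcal/mol in the gas phase and of 8.8 kcal/mol in a conductor-like polarizable continuum model of toluene, and the shift is +1.9 kcal/mol. With 63 steps of this class counted, the barrier shifts by a median of +1.9 kcal/mol, in eight of ten steps by +1.2 kcal/mol to +2.5 kcal/mol; this step is one of the counted; it lies within that span. With a further step of the class in view, the barrier in the gas phase plus 1.9 kcal/mol serves as the estimate of the one in the conductor-like model of toluene; that estimate has a margin of 0.7 kcal/mol, the span's greatest distance from the median; the margin is on the shift alone, not on how true the continuum model is. For the step at hand, 6.9 kcal/mol plus 1.9 kcal/mol gives 8.8 kcal/mol, the very value computed in the conductor-like model of toluene, to the tenth; had nothing been added, 1.9 kcal/mol would lie between the two.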